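The bonds that have to be made and broken are read from the labelled reaction `N#CC[N:6]1[C:4](=[O:1])[C:2](=[O:9])[CH:5]=[C:10]1c1ccccc1>>N#CC/[N:6]=[C:10](\c1ccccc1)[CH:5]=[C:2]=[O:9].[C-:4]#[O+:1]`. As drawn, from left to right, this step is a loss of carbon monoxide from a pyrrole-2,3-dione to an imidoylketene. Two bonds break, N6-C4 and C4-C2, and no new bond joins two atoms that were apart in the reactant. One molecule gives two.

The reactant is a five-membered ring of N6, C4, C2, C5 and C10. The ring nitrogen N6 carries a cyanomethyl group and is bonded to C4 and C10. C4 is a carbonyl carbon with O1 as its oxygen, and it is bonded to C2, a carbonyl carbon with O9 as its oxygen. The two carbonyl groups are therefore neighbours in the ring, and the N6-C4 link is a lactam bond. C2 is bonded to C5, which bears the one hydrogen of the ring, and C5 is double-bonded to C10, which carries the phenyl ring.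

Both breaking bonds end at C4, so C4 leaves the ring with O1 as carbon monoxide, drawn with a carbon-oxygen triple bond, a formal negative charge on C4 and a formal positive charge on O1. The ring that remains is open, and the product is a chain. N6-C10 rises to a double bond, making N6 an imine nitrogen and C10 an imine carbon. C5-C10 drops to a single bond. C2-C5 rises to a double bond, and C2, now bonded to C5 and O9 alone, is the central carbon of a ketene.

The two barriers told here count from the reactant at its lowest located minimum; in this class one molecule passes through the saddle point; all at B3LYP-D3(BJ)/def2-SVP, geometries and harmonic frequencies too, as an ideal gas at 298.15 K and 1 atm. To reach a free energy of activation the electronic barrier is corrected for zero-point energy, for thermal enthalpy and, through minus the temperature times its change, for entropy. This step's barrier goes from 43.4 kcal/mol in electronic energy to 38.8 kcal/mol in free energy: by -4.6 kcal/mol. By itself the entropy term is -2.0 kcal/mol: on one molecule's way to the saddle point, translation and nearly all rotation stay as they were. Among 220 steps of this class the correction runs from -5.5 kcal/mol to -4.2 kcal/mol in four cases of five, with -4.9 kcal/mol as its median; the step told here lies inside that range. An estimate for a further step of the class: its electronic barrier with 4.9 kcal/mol taken off, give or take 0.7 kcal/mol; at least four counted steps in five bear that out. The rule's answer for this step is 38.5 kcal/mol, the calculated barrier 38.8 kcal/mol; they part by 0.3 kcal/mol: inside the margin.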